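I start with the two structures, `C[C@@H:7]1[CH2:2][C:9](c2c(F)c(F)c(F)c(F)c2F)=[N:3]1` and `CCOC(=O)[C:9]1=[N:3][C@@H:7](C)[CH2:2]1`. Each is a four-membered ring with one double bond. I walk round it: C9, N3, C7, C2. C7 bears a methyl group. C9 bears the group that varies: pentafluorophenyl in one member, ethoxycarbonyl in the other. That is the one change.

Now the bonds. C2-C7 breaks. C2-C9 rises to a double bond. N3-C7 rises to a double bond. C9-N3 drops to a single bond. So the ring opens to a chain. The varied group stands on C9, an atom with two bonds changing order. C9 is also next to C2, one end of the breaking bond.

What would one expect from this? The forecaster reasoned that the barrier difference would come from how the group on C9 handles the changing electron distribution at that carbon. It reasoned that a group able to conjugate with the forming pi system should stabilize the transition state. The ester group should lie coplanar with that system and delocalize the electron density well. The ortho fluorines of the pentafluorophenyl group would push it out of plane and weaken its overlap with C9. The forecaster concluded that the ethoxycarbonyl member would have the lower barrier, and it guessed the size of the gap.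

Energies next: energies are given in electronic energy at ωB97M-V/def2-TZVP//B3LYP-D3(BJ)/def2-SVP in the gas phase, unless something else is named, and a barrier is counted from the reactant at its lowest located minimum. The order of the two members: the blind forecast that the ethoxycarbonyl member would have the lower barrier holds: the barrier in electronic energy above the reactant at its lowest located minimum at ωB97M-V/def2-TZVP//B3LYP-D3(BJ)/def2-SVP in the gas phase for the pentafluorophenyl member, 35.0 kcal/mol, is higher than that for the ethoxycarbonyl member, 33.6 kcal/mol. The blind forecast of 1.5 kcal/mol for the gap by which the ethoxycarbonyl member would lie below the other, both barriers taken in electronic energy above the reactant at its lowest located minimum at ωB97M-V/def2-TZVP//B3LYP-D3(BJ)/def2-SVP in the gas phase, came out 0.1 kcal/mol too large, which counts as a hit. Stated from one member to the other, the barrier in electronic energy above the reactant at its lowest located minimum at ωB97M-V/def2-TZVP//B3LYP-D3(BJ)/def2-SVP in the gas phase of the ethoxycarbonyl member lies 1.4 kcal/mol below that of the pentafluorophenyl member.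

Now I look inside the two transition states. What has the breaking bond done by then? Bond orders are Wiberg bond orders in the IAO basis, at B3LYP-D3(BJ)/def2-SVP. I go to C2-C7. The two members are about the same in the C2-C7 distance and the share of its change in bond order that C2-C7 has made, all at the transition state. I take that as found and move along the path.

Where does the saddle point stand between the two ends? The transition state is central in both members.

Where does each step end? The reaction energy in electronic energy between the separate, relaxed molecules of the two sides at ωB97M-V/def2-TZVP//B3LYP-D3(BJ)/def2-SVP in the gas phase for the pentafluorophenyl member, -2.2 kcal/mol, is higher than that for the ethoxycarbonyl member, -4.9 kcal/mol.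

I close on a second pair of barriers. The barrier in electronic energy above the reactant at its lowest located minimum at B3LYP-D3(BJ)/def2-SVP in the gas phase for the pentafluorophenyl member, 32.6 kcal/mol, is higher than that for the ethoxycarbonyl member, 30.8 kcal/mol.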